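In the forecaster's view the first thing to look at in `CC(C)[N:1]=[N+:7]=[N-:9].CCO[C:6](C)=[CH2:2]>>CCO[C@@:6]1(C)[N:9]=[N:7][N:1](C(C)C)[CH2:2]1` was the ethoxy group on the alkene. The step drawn here, read from left to right, is a 1,3-dipolar cycloaddition of an azide to an alkene. Partner A is `CC(C)[N:1]=[N+:7]=[N-:9]`, which bears N1, N7 and N9, and partner B is `[CH2:2]=[C:6](C)OCC`, which bears C2 and C6.

Partner A is a chain of three nitrogens with the isopropyl group on N1 at one end and the bare N9 at the other. Partner B has a methylene end at C2, and C6 carries the ethoxy group and a methyl group. Two bonds form, N1-C2 and N9-C6, and the product holds a ring of five atoms made of C2, C6, N9, N7 and N1. In that ring C6 is bonded to the ethoxy oxygen, the methyl group, N9 and C2.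

The forecaster reasoned that the ethoxy group would push electron density onto C2. It thought this would make C2 the nucleophilic end of partner B. To the forecaster, C6 should be the carbon that best bears developing positive character. The forecaster mistook N1 for the more electrophilic end of partner A toward such an alkene, and N9 for the more nucleophilic one, though in an azide the substituted nitrogen is the nucleophilic end and the bare end nitrogen the electrophilic one. From that premise it reasoned that C2 reaching toward N1 would be the main interaction. N1-C2 should then be the shorter and more developed bond at the transition state. N9-C6 was expected to lag clearly behind, and the methyl and ethoxy groups on C6 were thought to keep it long. The isopropyl group on N1 was thought to add to that effect.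

The forecaster argued that the linear partner A would have to bend and that partner B would have to pyramidalize, which would make the step demanding. It expected the ethoxy group to narrow the frontier gap and lower the cost somewhat. It expected the two groups on C6 and the isopropyl group on N1 to add resistance. The forecaster pictured the leading bond as partly made and the other as less so, with both partners only moderately distorted. The forecaster concluded that the transition state would be central.

Now the calculation takes over from the structures, beginning with the optimised geometry. The path runs in one stage, and along the path N1-C2 and N9-C6 change together.

The bond from the methylene end to the nitrogen with the isopropyl group is the place to begin. The saddle point has an N1-C2 distance of 2.12 Å at the transition state. The forecast of 2.05 Å for N1-C2 came out 0.07 Å too short, which counts as a hit.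

The other new bond runs from the end nitrogen to the carbon with the ethoxy and methyl groups. The same structure has an N9-C6 distance of 2.16 Å. The forecast of 2.35 Å for N9-C6 came out 0.19 Å too long. For scale, the finished ring has an N1-C2 distance of 1.46 Å at the product end of the path and an N9-C6 distance of 1.49 Å.

Distances give a rough idea of progress, and bond orders give a second one. Charges are IAO charges and bond orders are Wiberg bond orders in the IAO basis, at B3LYP-D3(BJ)/def2-SVP. The two new bonds carry an N1-C2 bond order of 0.36 at the transition state and an N9-C6 bond order of 0.33. The old framework of the two partners holds a C2-C6 bond order of 1.45, an N1-N7 bond order of 1.42 and an N7-N9 bond order of 2.05.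

How far has the ring closure come at this point? N1-C2 stands at 36% of its change in bond order, and N9-C6 stands at 35% of its change in bond order. The two forming bonds have made 36% of their change in bond order on average, with a synchronicity of 0.98 at the transition state. The blind forecast that the transition state would be central does not hold: the transition state is early.

Next comes the electron count: how much charge has crossed between the two molecules? Partner B has given up 0.10 e of charge at the transition state, and partner A has taken up 0.10 e of charge at the transition state. Between the frontier orbitals of the pair, the gap from the HOMO of partner B to the LUMO of partner A at B3LYP-D3(BJ)/def2-SVP, 5.4 eV, is smaller than the gap from the HOMO of partner A to the LUMO of partner B at B3LYP-D3(BJ)/def2-SVP, 7.9 eV.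

Then the energy. What does it cost to bring both molecules into this shape, and what comes back from their contact? Unless something else is named, barriers are counted from the complex of the two partners and given in electronic energy, in the gas phase, at ωB97M-V/def2-TZVP//B3LYP-D3(BJ)/def2-SVP. The electronic distortion energy of partner A at B3LYP-D3(BJ)/def2-SVP in the gas phase, 24.9 kcal/mol, is larger than that of partner B, 10.2 kcal/mol. The 24.9 kcal/mol of electronic energy to distort partner A, the 10.2 kcal/mol of electronic energy to distort partner B and the electronic interaction energy of -15.3 kcal/mol between them add up to the barrier of 19.8 kcal/mol in electronic energy above the separated molecules at B3LYP-D3(BJ)/def2-SVP in the gas phase.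

Two figures remain for the step as a whole. Across the full path the calculation gives a reaction energy that comes to -23.0 kcal/mol between the minima at the two ends of the path, in electronic energy at ωB97M-V/def2-TZVP//B3LYP-D3(BJ)/def2-SVP in the gas phase. The step itself carries a 30.8 kcal/mol barrier above the complex of the two partners, in electronic energy at ωB97M-V/def2-TZVP//B3LYP-D3(BJ)/def2-SVP in the gas phase. The blind forecast of 19.0 kcal/mol for the barrier in electronic energy above the complex of the two partners at ωB97M-V/def2-TZVP//B3LYP-D3(BJ)/def2-SVP in the gas phase came out 11.8 kcal/mol too low.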